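As drawn, a fluorine stands on one end of a three-carbon chain and a silyl group on the other: `F/[CH:5]=[CH:8]/[CH2:4][SiH3:2]>>F[C@H:5]([CH:8]=[CH2:4])[SiH3:2]`. As drawn, from left to right, this step is a 1,3-silyl shift of an allylsilane.

The chain of the reactant runs C5, C8, C4. C5 is an alkene carbon that carries the fluorine and one hydrogen, and a double bond joins it to C8, which carries one hydrogen and no other group. The double bond is drawn with the fluorine and C4 on opposite sides. C4 is a methylene carbon, held by single bonds to C8 and to the silicon atom Si2, and Si2 carries three hydrogens. The reacting atoms are therefore Si2 and the three carbons of the chain, with C8 in the middle and C5 and C4 at the two ends, the two carbons that exchange the bond to silicon.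

Si2-C5 forms and Si2-C4 breaks, so both of these bonds run to the same silicon atom. C4-C8 rises to a double bond, and C8-C5 drops to a single bond. The carbon-fluorine bond stands on neither list of changes, and the fluorine is on C5 in both structures. The silyl group keeps its three hydrogens.

In the product, `[CH2:4]=[CH:8][C@@H:5](F)[SiH3:2]`, C5 bears the fluorine, one hydrogen, the silyl group and C8, four different substituents, and it is drawn as a stereocentre with a defined configuration, which the reactant lacks. C4 is now the methylene end of the new double bond.

On geometries from B3LYP-D3(BJ)/def2-SVP throughout: electronic energies in the gas phase, with barriers from the reactant at its lowest located minimum. -1.7 kcal/mol: by so much this step's barrier moves from B3LYP-D3(BJ)/def2-SVP, 55.7 kcal/mol, to B3LYP-D3(BJ)/def2-TZVP, 54.0 kcal/mol. Over 138 steps of the class, computed alike, that change has a median of -1.3 kcal/mol; its middle eight tenths run from -1.6 kcal/mol to -0.9 kcal/mol: this step lies under the lower end of that span. What to allow for on a next step of this class computed alike: 0.4 kcal/mol around the barrier at B3LYP-D3(BJ)/def2-SVP with the class's median added, as in eight of ten or more of these steps. For this step the sum is 54.4 kcal/mol and the barrier at B3LYP-D3(BJ)/def2-TZVP 54.0 kcal/mol: 0.4 kcal/mol apart, within the allowance; the allowance is the longer of the span's two sides, so a step beyond the span's nearer end can still lie within the allowance; without the median added the miss is 1.7 kcal/mol; this step is itself among the 138 steps counted.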